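How far does the barrier of this step depend on how it is computed, and what does that tell me about a next step of its kind?

Begin with the groups at the reacting atoms in the reaction as drawn: `CC(=O)[N-:9][N+:6](C)=[CH2:5].CO[C:7](C)=[CH2:2]>>CO[C@:7]1(C)[CH2:5][N:6](C)[N:9](C(C)=O)[CH2:2]1`. As drawn, from left to right, this step is a 1,3-dipolar cycloaddition of an azomethine imine to an alkene.

Take the first molecule. N9 carries the formal negative charge and an acetyl group; its neighbour N6 carries the formal positive charge and a methyl group, and is double-bonded to the methylene carbon C5. The second molecule has a carbon-carbon double bond between C7 and the methylene carbon C2. C7 bears a methoxy group and a methyl group, and C2 bears two hydrogens. In the step, two bonds form: C5-C7 joins the methylene end of the first molecule to the substituted alkene carbon, and N9-C2 joins the acetyl-bearing nitrogen to the methylene end of the alkene. C5-N6 drops to a single bond, and C7-C2 drops to a single bond. The product is a neutral five-membered ring of three carbons and two nitrogens, in which C7 now bears the methoxy group, the methyl group and two ring carbons.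

On geometries from B3LYP-D3(BJ)/def2-SVP throughout: electronic energies in the gas phase, with barriers from the separated molecules. This step's barrier is 21.3 kcal/mol at M06-2X/def2-TZVP and 21.0 kcal/mol at ωB97M-V/def2-TZVP: it moves by -0.3 kcal/mol. Eight of ten of the 97 steps of its class computed alike show a move between -0.7 kcal/mol and +0.1 kcal/mol, with a median of -0.2 kcal/mol: this step lies inside that span. A small median move, -0.2 kcal/mol: the allowance is what to mind; the barrier at ωB97M-V/def2-TZVP of a next step computed alike is estimated by its barrier at M06-2X/def2-TZVP with the class's median added, give or take 0.5 kcal/mol: eight of ten or more of the counted steps lay inside. If nothing is added, this step's barrier at M06-2X/def2-TZVP is 0.3 kcal/mol off the one at ωB97M-V/def2-TZVP; with the median added the sum reads 21.1 kcal/mol and misses by 0.1 kcal/mol: within the allowance. This step belongs to the 97 steps counted.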